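`C[C:7](=[S:3])[O:6][c:1]1ccccc1Oc1ccccc1>>C[C:7]([S:3][c:1]1ccccc1Oc1ccccc1)=[O:6]`

`CC(C)(C)c1cccc[c:1]1[O:6][C:7](C)=[S:3]>>CC(C)(C)c1cccc[c:1]1[S:3][C:7](C)=[O:6]`

Read from left to right, both reactions drawn here are of one class: each is a 1,3 shift of an aryl group from oxygen to sulfur in O-aryl thiono compounds.

The single change between the two structures is one group on the migrating aromatic ring: the phenoxy member carries a phenoxy group there, the tert-butyl member a tert-butyl group. The reactant of each member is an O-aryl thioacetate. C7 bears a methyl group, a double bond to S3 and a single bond to O6, and O6 links C7 to the ring carbon C1. In both members C1-S3 forms and C1-O6 breaks, so the aryl ring passes from O6 to S3 through its carbon C1. C7-S3 drops to a single bond, and O6-C7 rises to a double bond. The varied group stands on the ring carbon directly next to C1, an atom that gains one bond and loses another. In the phenoxy member this group is attached through an ether oxygen that bears a second, unsubstituted benzene ring. In the tert-butyl member it is attached through a quaternary carbon that bears three methyl groups. The other four ring positions carry hydrogen in both members. The products are the corresponding S-aryl thioacetates: C7 bears the methyl group, a double bond to O6 and a single bond to S3, and S3 links C7 to C1.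

Which barrier is the lower is said only for gaps over 1.0 kcal/mol; the level and the medium stay the same throughout: B3LYP-D3(BJ)/def2-SVP, in the gas phase; one set of geometries, from B3LYP-D3(BJ)/def2-SVP, serves both kinds of energy, and the harmonic frequencies come from there too; both members' barriers are counted from the reactant at its lowest located minimum; for the free energies every molecule counts as an ideal gas at 1 atm and 298.15 K.

For the phenoxy member the barrier in electronic energy is 41.9 kcal/mol, for the tert-butyl member it is 43.5 kcal/mol: the phenoxy member has the lower barrier, by 1.6 kcal/mol.

The phenoxy member comes to a barrier of 40.4 kcal/mol in free energy, the tert-butyl member to one of 42.4 kcal/mol; between the two lies a gap of 2.0 kcal/mol, the phenoxy member being the lower.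

With the change of the kind of energy the phenoxy member's barrier moves by -1.5 kcal/mol and the tert-butyl member's by -1.1 kcal/mol; the gap between the two, counted as the tert-butyl member's barrier less the phenoxy member's, changes from +1.6 kcal/mol to +2.0 kcal/mol, by 0.4 kcal/mol.

For the 160 pairs counted in this class, which 145 reactions make up, barriers move by 1.4 kcal/mol in the median, gaps by 0.3 kcal/mol, each taken without its sign; in eight of ten pairs the gap moves by 0.5 kcal/mol at most; of the 41 pairs with a called gap in electronic energy the order is the same in free energy for 29, the other way round for none and too close to call for 12; the class's count takes in this pair too.

When a further pair of the class is taken up, the gap in free energy is estimated as the gap in electronic energy, plus or minus 0.5 kcal/mol in eight cases of ten; a single barrier is another matter: its median move, 1.4 kcal/mol, is at least twice the gap's, 0.3 kcal/mol; these numbers leave aside how near the harmonic treatment comes to the truth.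

This pair's gap moves by 0.4 kcal/mol, within the allowance of 0.5 kcal/mol; and the order stands: the lower barrier is the phenoxy member's in electronic energy and in free energy.

How often such an estimate holds was counted on some computed cases of the class; for further cases it may hold less often.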